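`CC(C)/[CH:5]=[S+:8]/[O-:3].NC(=O)[CH:6]=[CH2:7]`

How does this sulfine add to the alkene, and where along the way does the barrier come?

Let us start with the ring of five atoms in which the bonds change: C5, S8 and O3 from the sulfine, C6 and C7 from the alkene. Here is the step as drawn: `CC(C)/[CH:5]=[S+:8]/[O-:3].NC(=O)[CH:6]=[CH2:7]>>CC(C)[C@H:5]1[S:8][O:3][C@H:6](C(N)=O)[CH2:7]1`. The step drawn here, read from left to right, is a 1,3-dipolar cycloaddition of a sulfine (a thiocarbonyl oxide) to an alkene.

The left side deserves a slow reading. C5 carries the isopropyl group and a double bond to S8. S8 has a positive formal charge, and O3, bonded to S8, has a negative one. In the alkene, C6 bears the amide group and C7 is the methylene end. Now go to the right side and walk round the new ring: C5 to S8, S8 to O3, O3 to C6, C6 to C7, and C7 back to C5. The formal charges are gone there.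

So two bonds form, C5-C7 and O3-C6. C5-S8 drops to a single bond, and so does C7-C6. S8-O3 is drawn single on both sides. The transition state in the calculation is exo, with the amide's carbonyl group s-cis to the C6-C7 double bond.

That leaves three questions for you to keep in mind. Where on the path does the transition state lie? How high is it? And do C5-C7 and O3-C6 change together or one after the other?

Two conventions come in now, one for each kind of number. On the energies, what follows is electronic energy at B3LYP-D3(BJ)/def2-SVP in the gas phase wherever nothing else is named, with each barrier counted from the complex of the two partners. As for the bonds, the bond orders are of Wiberg's kind, in the IAO basis.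

What there is to look at in the molecule is the pair of distances across the ring, each with its bond order. 24% into the stretch of the path in which the bonds change, the electronic energy at B3LYP-D3(BJ)/def2-SVP in the gas phase stands at 10.6 kcal/mol above the complex of the two partners; C5-C7 is 2.36 Å long (bond order 0.19), O3-C6 is 2.46 Å long (0.12).

The top of the climb is the next place to look. The transition state comes at 44% of the stretch of the path in which the bonds change, and judged by how far the bond changes have come, the transition state is early. How many stages does the path have? The path runs in one stage.

Now for the height of that top. For this step the path has a barrier in electronic energy above the complex of the two partners at B3LYP-D3(BJ)/def2-SVP in the gas phase that comes to 14.0 kcal/mol. Beside it stands a barrier in electronic energy above the complex of the two partners at ωB97M-V/def2-TZVP//B3LYP-D3(BJ)/def2-SVP in the gas phase that comes to 22.1 kcal/mol.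

Stay at the saddle point and turn to the two new bonds. Which of them has come further? C5-C7 is further along than O3-C6 at the transition state. Over the stretch as a whole, C5-C7 reaches half of its change at 46% of the stretch of the path in which the bonds change, and O3-C6 reaches half of its change at 62% of that stretch.

Past the saddle point, take the same two distances and bond orders once more, and then ask how much of the path remains. 76% into the stretch of the path in which the bonds change, the electronic energy at B3LYP-D3(BJ)/def2-SVP in the gas phase stands at 2.9 kcal/mol below the complex of the two partners; C5-C7 is 1.65 Å long (bond order 0.91), O3-C6 is 1.96 Å long (0.65). At 76% of that stretch the path is not yet at its end: the energy there lies 33.9 kcal/mol above the minimum at the product end of the path. The step has a reaction energy of -36.8 kcal/mol in electronic energy between the minima at the two ends of the path at B3LYP-D3(BJ)/def2-SVP in the gas phase. The def2-SVP basis is too small for the bonds of oxidised sulfur. This step's reaction energy is better taken from ωB97M-V/def2-TZVP, which on the same geometries gives -30.6 kcal/mol.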